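`C[Si](C)(C)C[C:3](=O)[O:6]/[CH:5]=[CH:4]\[CH:8]=[N:7]\C`

Reacting atoms and their neighbours, straight off the drawing: C3 is a carbonyl carbon, and besides its carbonyl oxygen it bears a trimethylsilylmethyl group and O6. O6 links on to C5, and N7 carries a methyl group and has a double bond to C8. Each of C4, C5 and C8 has one hydrogen. Here is the step: `C[Si](C)(C)C[C:3](=O)[O:6]/[CH:5]=[CH:4]\[CH:8]=[N:7]\C>>C[Si](C)(C)C[C:3](=O)[N:7](C)/[CH:8]=[CH:4]\[CH:5]=[O:6]`. The step drawn here, read from left to right, is a 1,5-shift of an acyl group from oxygen to nitrogen.

The reactant `C/[N:7]=[CH:8]/[CH:4]=[CH:5]\[O:6][C:3](=O)C[Si](C)(C)C` is an enol ester: the acyl group stands on O6, and O6 stands on C5, one end of the C4-C5 double bond. At the other end of that double bond, C4 is joined by a single bond to C8, and C8 is the carbon of an imine, the N7-C8 double bond. Three carbons, C5, C4 and C8, stand between O6 and N7 in an open chain, and neither molecule as drawn holds a ring. Across the C4-C5 double bond, O6 and C8 are drawn cis. The trimethylsilylmethyl group stays on C3 throughout, and its silicon is two bonds from C3.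

Now the bonds. N7-C3 forms and O6-C3 breaks. C8-C4 rises to a double bond, and so does C5-O6. N7-C8 drops to a single bond, and C4-C5 drops to a single bond.

New in the product `C[N:7](/[CH:8]=[CH:4]\[CH:5]=[O:6])[C:3](=O)C[Si](C)(C)C`: C3 is now an amide carbonyl carbon on N7, and N7 bears C3, C8 and the methyl group. C5 is now an aldehyde carbon, and N7 and C5 are drawn cis across the new C4-C8 double bond.

Geometries from B3LYP-D3(BJ)/def2-SVP; on them electronic energies in the gas phase, barriers from the reactant at its lowest located minimum. From M06-2X/def2-TZVP to ωB97M-V/def2-TZVP this step's barrier goes from 17.7 kcal/mol to 16.7 kcal/mol: by -1.0 kcal/mol. The 96 steps of its class computed alike show -0.8 kcal/mol in the median for that change, eight of ten between -1.8 kcal/mol and -0.5 kcal/mol: this step lies inside that span. What to allow for on a next step of this class computed alike: 1.0 kcal/mol around the barrier at M06-2X/def2-TZVP with the class's median added, as in eight of ten or more of these steps. For this step the sum is 16.9 kcal/mol and the barrier at ωB97M-V/def2-TZVP 16.7 kcal/mol: 0.2 kcal/mol apart, within the allowance; taken as it is, the barrier at M06-2X/def2-TZVP misses that at ωB97M-V/def2-TZVP by 1.0 kcal/mol; this step is one of the 96 steps counted.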